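Take the starting material first, as anyone would at the bench: in `CCOC(=O)[C:7]1=[C:1](C(F)(F)F)[N:9](C)[C:8](=[O:3])[C:6]1=O` an ethyl ester group sits on C7, a trifluoromethyl group sits on C1 and a methyl group sits on N9. C8 and C6 are neighbouring carbonyl carbons, and O3 is the oxygen on C8. All of this belongs to one five-membered ring. The step as drawn is `CCOC(=O)[C:7]1=[C:1](C(F)(F)F)[N:9](C)[C:8](=[O:3])[C:6]1=O>>CCOC(=O)[C:7](/[C:1](C(F)(F)F)=[N:9]/C)=[C:6]=O.[C-:8]#[O+:3]`. The step drawn here, read from left to right, is a loss of carbon monoxide from a pyrrole-2,3-dione to an imidoylketene. N9-C8 and C8-C6 break, so C8 leaves the ring with O3 as carbon monoxide. In the drawn product N9-C1 rises to a double bond, C6-C7 rises to a double bond, C8-O3 rises to a triple bond and C7-C1 drops to a single bond.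

The forecaster reasoned that C8-C6 should stretch first because it links two electron-poor carbonyl carbons. The forecaster expected N9-C8 to last longer because the nitrogen lone pair would strengthen that amide bond. It pictured a single transition state on a path with two stages. That transition state was expected to sit at a central position. The forecaster reasoned that giving up the amide bond would cost energy, and that carbon monoxide and the conjugated ketene and imine would pay part of it back.

Now for the calculation. Throughout, barriers are counted from the minimum at the reactant end of the path; unless something else is named they are given in electronic energy, in the gas phase, at B3LYP-D3(BJ)/def2-SVP. Also, by bond order is meant the Wiberg bond order in the IAO basis.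

The two bonds to watch are N9-C8 and C8-C6. At 1% of the stretch of the path in which the bonds change the electronic energy at B3LYP-D3(BJ)/def2-SVP in the gas phase is 10.4 kcal/mol above the minimum at the reactant end of the path, with N9-C8 at 1.44 Å (bond order 1.03), C8-C6 at 1.66 Å (0.81).

Where does the transition state lie on this stretch? The transition state comes at 50% of the stretch of the path in which the bonds change. The blind forecast that the transition state would be central does not hold: the two breaking bonds have made 69% of their change in bond order at the transition state, on average: by that measure (under 40% early, over 60% late) it is late; where it lies on the way, in per cent of the stretch, is another measure.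

How high is the climb? The calculation arrives at a barrier in electronic energy above the minimum at the reactant end of the path at ωB97M-V/def2-TZVP//B3LYP-D3(BJ)/def2-SVP in the gas phase that comes to 41.1 kcal/mol. Next to it stands a barrier in electronic energy above the minimum at the reactant end of the path at B3LYP-D3(BJ)/def2-SVP in the gas phase that comes to 43.1 kcal/mol. The blind forecast of 34.0 kcal/mol for the barrier in electronic energy above the minimum at the reactant end of the path at B3LYP-D3(BJ)/def2-SVP in the gas phase was 9.1 kcal/mol too low.

Do N9-C8 and C8-C6 change together or one after the other? The blind forecast that C8-C6 would change before N9-C8 along the path stays open: the calculation does not settle it.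

Now the shape of the path. The forecast that the path would run in two stages does not hold: along the path the bonds change in one stage.

Back to N9-C8 and C8-C6 once more, on the product side of the transition state. At 74% of the stretch of the path in which the bonds change the electronic energy at B3LYP-D3(BJ)/def2-SVP in the gas phase is 40.5 kcal/mol above the minimum at the reactant end of the path, with N9-C8 at 2.35 Å (bond order 0.15), C8-C6 at 2.50 Å (0.10). The point at 74% of that stretch is not the path's end: its energy stands 9.3 kcal/mol above the minimum at the product end of the path. The whole step comes with a reaction energy of 31.2 kcal/mol in electronic energy between the minima at the two ends of the path at B3LYP-D3(BJ)/def2-SVP in the gas phase. With the geometries unchanged, a better level, ωB97M-V/def2-TZVP, gives this step a reaction energy of +21.9 kcal/mol.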